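The reaction `O=S(=O)(c1ccccc1)/[CH:1]=[CH:3]/[CH:9]=[CH2:5].FC[CH:6]=[O:7]>>O=S(=O)(c1ccccc1)[C@H:1]1[CH:3]=[CH:9][CH2:5][C@H:6](CF)[O:7]1` joins a diene to an aldehyde that carries a fluoromethyl group. The phenylsulfonyl group sits on C1, a terminal carbon of the diene, and C1 gains a bond to the carbonyl oxygen O7. The reaction set beside it, `[CH2:5]=[CH:9][CH:3]=[CH2:1].FC[CH:6]=[O:7]>>FC[C@@H:6]1[CH2:5][CH:9]=[CH:3][CH2:1][O:7]1`, has a hydrogen at that position and is otherwise identical. The varied group therefore stands directly on a reacting atom. In both reactions two bonds form, C5-C6 and C1-O7, and the product contains a ring of six atoms. C9-C3 rises to a double bond, while C5-C9, C3-C1 and C6-O7 each drop to a single bond.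

The forecaster reasoned that the diene would be the donor in this pairing. The sulfonyl group was thought to pull density out of the whole diene. That withdrawal should work against the reaction. The filled orbital of the diene would drop in energy, and the gap to the empty carbonyl orbital would widen. The forecaster expected the hydrogen member to have the lower barrier and guessed the size of the gap.

Energies are given in electronic energy at ωB97M-V/def2-TZVP//B3LYP-D3(BJ)/def2-SVP in the gas phase and a barrier is counted from the separated molecules, unless something else is named. On the order of the two members, the blind forecast that the hydrogen member would have the lower barrier holds: the barrier in electronic energy above the separated molecules at ωB97M-V/def2-TZVP//B3LYP-D3(BJ)/def2-SVP in the gas phase for the hydrogen member, 24.0 kcal/mol, is lower than that for the phenylsulfonyl member, 25.6 kcal/mol. In the calculation, the barrier in electronic energy above the separated molecules at ωB97M-V/def2-TZVP//B3LYP-D3(BJ)/def2-SVP in the gas phase of the phenylsulfonyl member lies 1.6 kcal/mol above that of the hydrogen member. The blind forecast of 3.0 kcal/mol for the gap by which the hydrogen member would lie below the other, both barriers taken in electronic energy above the separated molecules at ωB97M-V/def2-TZVP//B3LYP-D3(BJ)/def2-SVP in the gas phase, came out 1.4 kcal/mol too large, which counts as a hit.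

The transition state of each member is exo, with the reacting atoms in a ring of six atoms. Bond orders are Wiberg bond orders in the IAO basis and charges are IAO charges, at B3LYP-D3(BJ)/def2-SVP. The inspection of these structures begins at C1, the atom that bears the varied group. The charge on C1 at the transition state of the hydrogen member, -0.13 e, is more positive than that at the transition state of the phenylsulfonyl member, -0.22 e. For the remaining reacting atoms and the two new bonds, the two members are about the same in the share of its change in bond order that C5-C6 has made, the share of its change in bond order that C1-O7 has made, the charge on C5, the charge on C6 and the charge on O7, all at the transition state. As for the position along the path, the transition state is central in both members. At the end of the step, the reaction energy in electronic energy between the separate, relaxed molecules of the two sides at ωB97M-V/def2-TZVP//B3LYP-D3(BJ)/def2-SVP in the gas phase for the phenylsulfonyl member, -32.0 kcal/mol, is lower than that for the hydrogen member, -29.8 kcal/mol. For comparison, the barrier in electronic energy above the separated molecules at B3LYP-D3(BJ)/def2-SVP in the gas phase for the hydrogen member, 18.1 kcal/mol, and that for the phenylsulfonyl member, 18.3 kcal/mol, are about the same.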